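Two bonds have to form in `Br[C:8]#[N+:1][O-:5].CC(=O)N[C:4](C)=[CH2:2]>>CC(=O)N[C@@:4]1(C)[C:8](Br)=[N:1][O:5][CH2:2]1`: C8-C4 and O5-C2. Nothing drawn breaks outright. C8-N1 drops to a double bond. C4-C2 drops to a single bond. C8 carries the bromine. C4 carries a methyl group and the amide nitrogen, and C2 is the methylene end. I trace the new connections one at a time: C4 to C8, C8 to N1, N1 to O5, O5 to C2, and C2 back to C4. That is a ring of five atoms in the product, and the formal charges on N1 and O5 are gone.

The step drawn here, read from left to right, is a 1,3-dipolar cycloaddition of a nitrile oxide to an alkene.

The drawing gives me connections. Now I need an energy. How high is the climb to the saddle point? And one saddle point can be counted in several ways, so which kind of energy am I quoting, and with which method? I settle the convention before I write any figure down. Unless something else is named, barriers are counted from the complex of the two partners and given in electronic energy, in the gas phase, at ωB97M-V/def2-TZVP//B3LYP-D3(BJ)/def2-SVP. On that footing, the step has a barrier that comes to 22.9 kcal/mol in electronic energy above the complex of the two partners at ωB97M-V/def2-TZVP//B3LYP-D3(BJ)/def2-SVP in the gas phase.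

That is my anchor. Now I walk through the kinds of energy, one at a time, and commit to each figure before moving on.

What does zero-point energy do? I write down a barrier that comes to 22.5 kcal/mol in electronic energy with zero-point energy above the complex of the two partners at ωB97M-V/def2-TZVP//B3LYP-D3(BJ)/def2-SVP in the gas phase. Going from electronic energy to electronic energy with zero-point energy at B3LYP-D3(BJ)/def2-SVP in the gas phase moves the barrier, counted from the complex of the two partners, by 0.4 kcal/mol: the two values count as about the same.

The enthalpy of activation is the enthalpy difference between the saddle point and the starting minimum, with zero-point and thermal terms included. Here I note a barrier that comes to 21.6 kcal/mol in enthalpy above the complex of the two partners at ωB97M-V/def2-TZVP//B3LYP-D3(BJ)/def2-SVP in the gas phase. Going from electronic energy to enthalpy at B3LYP-D3(BJ)/def2-SVP in the gas phase lowers the barrier, counted from the complex of the two partners, by 1.3 kcal/mol.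

How does free energy look? My note is a barrier that comes to 24.5 kcal/mol in free energy (harmonic, 1 atm) above the complex of the two partners at ωB97M-V/def2-TZVP//B3LYP-D3(BJ)/def2-SVP in the gas phase. Going from electronic energy to free energy (harmonic, 1 atm) at B3LYP-D3(BJ)/def2-SVP in the gas phase raises the barrier, counted from the complex of the two partners, by 1.6 kcal/mol.

What about the treatment of the low modes? I record a barrier that comes to 23.9 kcal/mol in free energy (low modes after Grimme, 1 atm) above the complex of the two partners at ωB97M-V/def2-TZVP//B3LYP-D3(BJ)/def2-SVP in the gas phase.

The standard state remains. The harmonic treatment gives a barrier that comes to 24.5 kcal/mol in free energy (harmonic, 1 M) above the complex of the two partners at ωB97M-V/def2-TZVP//B3LYP-D3(BJ)/def2-SVP in the gas phase, and the treatment of the low modes gives a barrier that comes to 23.9 kcal/mol in free energy (low modes after Grimme, 1 M) above the complex of the two partners at ωB97M-V/def2-TZVP//B3LYP-D3(BJ)/def2-SVP in the gas phase.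

Now I hold the geometries still and swap the method. What does each one give? With the saddle point and the minima on both sides kept as optimised at B3LYP-D3(BJ)/def2-SVP, the barrier in electronic energy above the complex of the two partners in the gas phase comes to 19.5 kcal/mol at B3LYP-D3(BJ)/def2-SVP, 19.4 kcal/mol at B3LYP-D3(BJ)/def2-TZVP, 19.3 kcal/mol at PBE0-D3(BJ)/def2-TZVP, 24.2 kcal/mol at ωB97X-D/def2-TZVP and 22.9 kcal/mol at ωB97M-V/def2-TZVP.

I take them one by one against the level of the geometry. In electronic energy in the gas phase, the change from B3LYP-D3(BJ)/def2-SVP to B3LYP-D3(BJ)/def2-TZVP//B3LYP-D3(BJ)/def2-SVP moves the barrier, counted from the complex of the two partners, by 0.1 kcal/mol: the two values count as about the same. In electronic energy in the gas phase, the change from B3LYP-D3(BJ)/def2-SVP to PBE0-D3(BJ)/def2-TZVP//B3LYP-D3(BJ)/def2-SVP moves the barrier, counted from the complex of the two partners, by 0.2 kcal/mol: the two values count as about the same. In electronic energy in the gas phase, the change from B3LYP-D3(BJ)/def2-SVP to ωB97X-D/def2-TZVP//B3LYP-D3(BJ)/def2-SVP raises the barrier, counted from the complex of the two partners, by 4.7 kcal/mol.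

Where does the step lead? I end at the ring.

The step has a reaction energy that comes to -34.2 kcal/mol in electronic energy between the minima at the two ends of the path at B3LYP-D3(BJ)/def2-SVP in the gas phase.

It also has a reaction energy that comes to -44.2 kcal/mol in electronic energy between the minima at the two ends of the path at ωB97M-V/def2-TZVP//B3LYP-D3(BJ)/def2-SVP in the gas phase.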